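Let us start with what is drawn, `C/[CH:4]=[CH:7]/[O:5][CH2:1][CH:8]=[CH2:3]`. O5 joins two three-carbon arms. On one side it holds the vinyl carbon C7, which is double-bonded to C4, and C4 carries a methyl group. On the other side it holds the methylene C1, then C8, then the terminal methylene C3. The product is `C[C@H:4]([CH2:3][CH:8]=[CH2:1])[CH:7]=[O:5]`. So C4-C3 forms and O5-C1 breaks. C7-O5 rises to a double bond and C1-C8 rises to a double bond. C4-C7 drops to a single bond and C8-C3 drops to a single bond. The six reacting atoms close a ring at the transition state, and the shape we look at is the boat.

What would one expect from the structures alone? The forecaster reasoned that a carbonyl double bond is bought with a carbon-oxygen single bond and a carbon-carbon double bond, so the reaction should release energy by a comfortable margin. It reasoned that the methyl group on C4 would shift this only slightly from the unsubstituted ether. For the barrier, the forecaster assumed a chair value for this kind of substrate and expected the boat to lie several units above it, because of eclipsing along the developing bonds and repulsion between C7 and C8. The methyl group was expected to add nothing dramatic to that gap.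

Now we need a convention: barriers are counted from the reactant at its lowest located minimum; unless something else is named they are given in electronic energy, in the gas phase, at ωB97M-V/def2-TZVP//B3LYP-D3(BJ)/def2-SVP. For the boat saddle point the calculation gives a 37.4 kcal/mol barrier in electronic energy above the reactant at its lowest located minimum at ωB97M-V/def2-TZVP//B3LYP-D3(BJ)/def2-SVP in the gas phase. On the height, the blind forecast of 33.5 kcal/mol for the barrier in electronic energy above the reactant at its lowest located minimum at ωB97M-V/def2-TZVP//B3LYP-D3(BJ)/def2-SVP in the gas phase came out 3.9 kcal/mol too low. On the energy between the two sides, the blind forecast of -17.0 kcal/mol for the reaction energy in electronic energy between the separate, relaxed molecules of the two sides at ωB97M-V/def2-TZVP//B3LYP-D3(BJ)/def2-SVP in the gas phase came out exactly right, which counts as a hit.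

The same saddle point carries other numbers as we change the kind of energy. According to the calculation, going from electronic energy to electronic energy with zero-point energy lowers the barrier by 1.7 kcal/mol. One step on, going from electronic energy to enthalpy lowers the barrier by 2.0 kcal/mol. With the harmonic thermal terms added, going from electronic energy to free energy (harmonic, 1 atm) moves the barrier by 0.9 kcal/mol, which counts as about the same. With the soft vibrations treated separately, going from electronic energy to free energy (low modes after Grimme, 1 atm) lowers the barrier by 1.1 kcal/mol. The standard state of a free energy for dissolved species is a fixed concentration of one mole per litre, in place of a fixed gas pressure. With that state the calculation gives a 36.3 kcal/mol barrier in free energy (low modes after Grimme, 1 M) above the reactant at its lowest located minimum at ωB97M-V/def2-TZVP//B3LYP-D3(BJ)/def2-SVP in the gas phase.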